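Notes on the drawing, groups at the reacting atoms: in `C/[N:7]=[CH:2]/[N-:3][N+:9]#[C:5]c1cccc(F)c1>>C[n:7]1[cH:2][n:3][n:9][c:5]1-c1cccc(F)c1` a methyl group sits on N7, and C5 carries a phenyl ring with fluorine meta to the attachment point.

As drawn, from left to right, this step is a ring closure of an N-imidoyl nitrile imine to a 4H-1,2,4-triazole.

Left side: an open chain running N7, C2, N3, N9, C5. N7 is double-bonded to C2, which bears one hydrogen and is single-bonded to N3. N3 has the formal negative charge and is single-bonded to N9. N9 has the formal positive charge and is triple-bonded to C5. The two charges cancel, so the molecule is neutral overall.

Right side: a five-membered ring of three nitrogens and two carbons, with no formal charges. C5-N7 is the one new bond, and it joins the two ends of the chain. Nothing is gone: no pair of atoms loses its link. In one alternating drawing of the ring, C2-N7 drops to a single bond and N3-C2 rises to a double bond, while C5-N9, triple on the left, is a double bond here. N7 now has three carbon neighbours: C2, C5 and the methyl carbon. The adjacent ring nitrogens N3 and N9 bear no substituent.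

Reaction energies are differences between the reactant and the product, each at its lowest located minimum; one set of geometries, optimised at B3LYP-D3(BJ)/def2-SVP, serves both levels; the comparison is of electronic energies in the gas phase.

At B3LYP-D3(BJ)/def2-SVP this step's reaction energy is -52.5 kcal/mol; at ωB97M-V/def2-TZVP it is -61.1 kcal/mol: a shift of -8.6 kcal/mol.

Within the class, over 65 counted steps, the shift has a median of -7.5 kcal/mol, eight of ten from -8.4 kcal/mol to -6.3 kcal/mol; among those counted, this step lies under that span.

For a further step in this class, the reaction energy at ωB97M-V/def2-TZVP is estimated as the one at B3LYP-D3(BJ)/def2-SVP less 7.5 kcal/mol, give or take 1.2 kcal/mol (how far that span reaches from its median); the margin tells how well the one level can stand in for the other in this class, not how accurate either is.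

On this step: -52.5 kcal/mol less 7.5 kcal/mol gives -60.0 kcal/mol; the value computed at ωB97M-V/def2-TZVP is -61.1 kcal/mol, 1.1 kcal/mol away, inside the margin; taken over unchanged, the value at B3LYP-D3(BJ)/def2-SVP would lie 8.6 kcal/mol from the one at ωB97M-V/def2-TZVP; a step beyond the span's end nearer the median can still lie inside the margin, which is the span's longer side.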